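All right, let us look at the board and read what sits where. On the left stands `[CH2:7]=[C:4]=O`, a chain of two carbons and an oxygen joined by two double bonds. C4 is the middle atom of that chain and carries the oxygen, and C7 at the far end carries two hydrogens and nothing else. Next to it stands `O=[C:6]=[CH:1]Cl`, the same chain with one change. C6 is the middle atom and carries the oxygen, and C1 at the far end carries one hydrogen and the chlorine. So the chlorine sits directly on one reacting atom and right next to another. No charges are drawn on either molecule.

Now the right side of the board. The drawn product `O=[C:4]1[CH2:7][C:6](=O)[CH:1]1Cl` is a four-membered ring with two carbonyl groups and a chlorine. C7-C6 forms, and C4-C1 forms. C7-C4 drops to a single bond, and C1-C6 drops to a single bond. In the drawn ring, C1 and C7 each stand between C4 and C6.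

The step drawn here, read from left to right, is a [2+2] cycloaddition of two ketenes to a cyclobutane-1,3-dione.

One convention for the board: bond orders are Wiberg bond orders in the IAO basis.

Before any number, let us retell what a forecaster reasoned from these drawings alone. The forecaster reasoned that each new bond would pair an electrophilic carbon with a nucleophilic one. It reasoned that the pull of the chlorine would make C6 the stronger electrophile of the two middle carbons. It reasoned that the unsubstituted C7 would be the stronger nucleophile of the two end carbons. The attack of C7 on C6 should then lead, and the forecaster expected C4-C1 to close only afterward. It expected the chlorine on C1 to slow that closure further. The forecaster pictured the two molecules meeting crosswise, with one bond running ahead of the other. The forecaster concluded that one transition state with no intermediate would mean a single stage. It reasoned that the first bond would have to be nearly made before the second began, so the transition state would lie beyond the midpoint and be late. The forecaster expected the pull on C6 to lower the barrier somewhat.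

Now we turn to the calculation and its energies. What follows is electronic energy at B3LYP-D3(BJ)/def2-SVP in the gas phase wherever nothing else is named, with each barrier counted from the complex of the two partners.

We walk along the path with our eyes on the two new bonds, C7-C6 and C4-C1, and on the energy beside them. In the calculation, at 50% of the stretch of the path in which the bonds change the electronic energy at B3LYP-D3(BJ)/def2-SVP in the gas phase is 13.7 kcal/mol above the complex of the two partners, with C7-C6 at 1.65 Å (bond order 0.73), C4-C1 at 2.63 Å (0.13).

Where does the transition state lie on this stretch? The transition state comes at 57% of the stretch of the path in which the bonds change. The climb to it comes out as a barrier in electronic energy above the complex of the two partners at B3LYP-D3(BJ)/def2-SVP in the gas phase that comes to 14.3 kcal/mol. Beside that number we set a barrier in electronic energy above the complex of the two partners at ωB97M-V/def2-TZVP//B3LYP-D3(BJ)/def2-SVP in the gas phase that comes to 17.0 kcal/mol. On the height, the blind forecast of 22.0 kcal/mol for the barrier in electronic energy above the complex of the two partners at B3LYP-D3(BJ)/def2-SVP in the gas phase came out 7.7 kcal/mol too high.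

Do the two bonds change together, or one after the other? We can mark on the board where each of them passes its midpoint. C7-C6 reaches half of its change at 30% of the stretch of the path in which the bonds change, and C4-C1 reaches half of its change at 74% of that stretch. C7-C6 is further along than C4-C1 at the transition state. As for the sequence, the blind forecast that C7-C6 would change before C4-C1 along the path holds: along the path C7-C6 changes before C4-C1. The forecast that the transition state would be late does not hold: judged by how far the bond changes have come, the transition state is central. Regarding the profile as a whole, the forecast that the path would run in one stage holds: the path runs in one stage.

We go on to the far side of the saddle point and read the same two bonds once again. At 99% of the stretch of the path in which the bonds change the electronic energy at B3LYP-D3(BJ)/def2-SVP in the gas phase is 11.1 kcal/mol below the complex of the two partners, with C7-C6 at 1.53 Å (bond order 0.94), C4-C1 at 1.70 Å (0.82).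

The point at 99% of that stretch is not the path's end: its energy stands 13.9 kcal/mol above the minimum at the product end of the path. The calculation assigns the step a reaction energy in electronic energy between the minima at the two ends of the path at B3LYP-D3(BJ)/def2-SVP in the gas phase that comes to -25.0 kcal/mol.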